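Student: What happens when `N#CC#[N+][O-]` meets `O=C1C=CC(=O)C(F)=C1`, and how high does the barrier come out?

Tutor: Let us go through it the way somebody would who has only the drawings. The forecaster thought at once of a cycloaddition in which both new bonds would be made within one transition state. To follow that, look at the atoms. In the labelled reaction `N#C[C:4]#[N+:5][O-:1].O=C1C=C(F)C(=O)[CH:9]=[CH:7]1>>N#C[C:4]1=[N:5][O:1][C@@H:7]2C(=O)C=C(F)C(=O)[C@H:9]12`, the chain made of O1, N5 and C4 carries a cyano group on C4. The other molecule is a six-membered ring with two carbonyl groups, a fluorine on one of its double bonds and nothing but hydrogen on the other, C9-C7. To give the two molecules their names, partner A is `N#C[C:4]#[N+:5][O-:1]`, which bears O1, C4 and N5, and partner B is `O=C1[CH:7]=[CH:9]C(=O)C(F)=C1`, which bears C7 and C9. C4-C9 forms and O1-C7 forms, so a five-membered ring is closed and fused to the six-membered one.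

Now the reasoning toward the numbers. The forecaster reasoned that the cyano group would pull electron density out of the three-atom chain, and that the two carbonyl groups would leave the double bond short of electrons as well. It reasoned that the orbitals of two such molecules would not pair ideally. The forecaster argued that the double bond of this ring should nonetheless be very reactive, because the carbonyl groups next to it would push its empty orbital down. The barrier was therefore expected to lie somewhat above that of an ordinary case with a better suited alkene.

For the geometry, the forecaster pictured the carbon end of the chain as the better developed reacting end. It thought that the charge building up next to C9 would be steadied by the neighbouring carbonyl group. The carbon-carbon contact should therefore be the tighter of the two at the saddle point, and the carbon-oxygen contact was expected to stay wider. The forecaster judged that both contacts would still be long against the finished bonds, and that the release of energy on ring closure would shift the saddle point toward the starting molecules.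

Then to the calculation, beginning with the geometry. The optimised saddle point, where the reacting atoms form a ring of five, has C4-C9 measuring 2.18 Å at the transition state. The forecast of 2.15 Å for C4-C9 came out 0.03 Å too short, which counts as a hit. For comparison, the finished ring shows C4-C9 measuring 1.53 Å at the product end of the path. The second contact appears as O1-C7 measuring 2.29 Å at the transition state. On this distance, the forecast of 2.40 Å for O1-C7 came out 0.11 Å too long, which counts as a hit. At the far end of the path one finds O1-C7 measuring 1.47 Å at the product end of the path.

How far have the bonds come at that point? A word on the measures: the charges are IAO charges and the bond orders are of Wiberg's kind, in the IAO basis, at B3LYP-D3(BJ)/def2-SVP. By that count, C4-C9 stands at 31% of its change in bond order at the transition state, and O1-C7 stands at 25% of its change in bond order. Over the pair, on average the two forming bonds stand at 28% of their change in bond order. As to where the saddle point lies, the blind forecast that the transition state would be early holds: this is an early transition state.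

Your question about the height comes at the end. For the energies, the level is ωB97M-V/def2-TZVP//B3LYP-D3(BJ)/def2-SVP in the gas phase and the energies are given in electronic energy, unless something else is named; a barrier is counted from the separated molecules. The ring closure is computed with a reaction energy of -40.6 kcal/mol in electronic energy between the separate, relaxed molecules of the two sides at ωB97M-V/def2-TZVP//B3LYP-D3(BJ)/def2-SVP in the gas phase. The climb to the saddle point is a barrier in electronic energy above the separated molecules at ωB97M-V/def2-TZVP//B3LYP-D3(BJ)/def2-SVP in the gas phase that comes to 13.1 kcal/mol. Against that figure, the blind forecast of 11.0 kcal/mol for the barrier in electronic energy above the separated molecules at ωB97M-V/def2-TZVP//B3LYP-D3(BJ)/def2-SVP in the gas phase came out 2.1 kcal/mol too low.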